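The question is what barrier the step `O=[N+]([O-])/[CH:4]=[CH:8]\[CH:1]=[CH:3]/[CH:7]=[C:6]=O>>O=[N+]([O-])[C@@H:4]1[C:6](=O)[CH:7]=[CH:3][CH:1]=[CH:8]1` has, where it stands among the steps of its class, and what to allow for on a next step of that class. The nitro group sits on C4, which also carries one hydrogen and is double-bonded to C8. The other reacting atom, C6, is the ketene carbon: it carries no hydrogen and is double-bonded both to C7 and to its oxygen. Between these two ends run C8, C1, C3 and C7, each with one hydrogen, in a chain of alternating single and double bonds. The step drawn here, read from left to right, is a six-electron ring closure of a dienylketene to a cyclohexa-2,4-dienone. C6-C4 forms and joins the two ends of the chain. Along the chain, C8-C4, C3-C1 and C6-C7 each drop to a single bond, while C7-C3 and C1-C8 each rise to a double bond. The product is a six-membered carbon ring. In it, C4 bears the nitro group, one hydrogen, C8 and C6, and is a stereocentre drawn as one enantiomer; C6 is a ketone carbon bonded to C4 and C7. Geometries from B3LYP-D3(BJ)/def2-SVP; on them electronic energies in the gas phase, barriers from the minimum at the reactant end of the path. This step's barrier is 12.7 kcal/mol at B3LYP-D3(BJ)/def2-SVP and 13.3 kcal/mol at B3LYP-D3(BJ)/def2-TZVP: it moves by +0.6 kcal/mol. For that change the class's median is +1.0 kcal/mol over 62 steps computed alike; eight of ten lie between +0.8 kcal/mol and +1.2 kcal/mol; this step lies under the lower end of that span. Take the barrier at B3LYP-D3(BJ)/def2-SVP of a next step computed alike and add the median of its class; the barrier at B3LYP-D3(BJ)/def2-TZVP should lie within 0.2 kcal/mol of that: eight of ten or more of the counted steps lay inside. With nothing added this step's barriers at B3LYP-D3(BJ)/def2-SVP and at B3LYP-D3(BJ)/def2-TZVP lie 0.6 kcal/mol apart; with the median added the sum reads 13.7 kcal/mol and misses by 0.4 kcal/mol: outside the allowance. The 62 steps counted include this step.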